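`O=c1o[cH:1][c:9](C(F)(F)F)[cH:4][cH:6]1.[CH:8]#[CH:2]>>O=C1O[C@@H:1]2[C:9](C(F)(F)F)=[CH:4][C@H:6]1[CH:8]=[CH:2]2`

`O=c1o[cH:1][c:9](C(F)(F)F)[cH:4][cH:6]1.c1ccc([C:8]#[CH:2])nc1>>O=C1O[C@H:1]2[C:9](C(F)(F)F)=[CH:4][C@@H:6]1[C:8](c1ccccn1)=[CH:2]2`

Each of the two reactions drawn here, read from left to right, is a Diels-Alder reaction of a 2-pyrone with an alkyne.

The single change between the two structures sits on C8 of the alkyne: the hydrogen member has a hydrogen atom there, and the 2-pyridyl member has a 2-pyridyl ring, joined through the ring carbon next to the ring nitrogen. The alkyne of the hydrogen member is acetylene itself, and C2 carries a hydrogen atom in both members. The other partner is the same in both: a pyrone bearing a trifluoromethyl group. Its six-membered ring holds one oxygen, with the carbonyl carbon next to it. Going round from that oxygen, the ring runs C1, C9, C4, C6 and back to the carbonyl carbon, and the trifluoromethyl group stands on C9. In both members two bonds form, C6-C8 and C1-C2, and no bond breaks. C6-C4 and C9-C1 drop to a single bond, C4-C9 rises to a double bond, and C8-C2 goes from triple to double. The changed group stands directly on a reacting atom: C8 is one of the two alkyne carbons that takes a new bond, and it keeps the group in the product. Each product is a bridged bicycle with C1 and C6 as bridgeheads, linked by three two-atom bridges: the ring oxygen with the carbonyl carbon, C9 with C4, and C8 with C2.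

No lower barrier is named where the two lie within 1.0 kcal/mol; the two barriers have the same kind of zero: the separated molecules; each structure is optimised at B3LYP-D3(BJ)/def2-SVP, and the harmonic frequencies are computed on it at the same level; the barriers are given at B3LYP-D3(BJ)/def2-SVP, in the gas phase, all of them; a free energy here means 298.15 K and an ideal gas at 1 atm for every molecule; at the saddle point the two molecules move as one: of two molecules' translation and rotation only one molecule's is left, and the free energy counts that loss where the electronic energy does not. In electronic energy one finds a barrier of 18.4 kcal/mol for the hydrogen member and of 14.7 kcal/mol for the 2-pyridyl member; the gap is 3.7 kcal/mol, and the lower barrier is the 2-pyridyl member's. The hydrogen member's barrier stands at 29.3 kcal/mol and the 2-pyridyl member's at 27.5 kcal/mol in free energy; between the two lies a gap of 1.8 kcal/mol, the 2-pyridyl member being the lower. From electronic energy to free energy the hydrogen member's barrier moves by +10.9 kcal/mol and the 2-pyridyl member's by +12.8 kcal/mol; with its sign, as the 2-pyridyl member's barrier less the hydrogen member's, the gap reads -3.7 kcal/mol and then -1.8 kcal/mol: a move of 1.9 kcal/mol. Among 550 counted pairs that 320 reactions of the class form, a gap moves by 0.6 kcal/mol in the median where a barrier moves by 13.3 kcal/mol (sizes alone), and by 1.9 kcal/mol or less in eight pairs of ten; where the gap is called in electronic energy, in 355 pairs, the order holds in free energy in 275, turns in 4 and is too close to call in 76; this pair is one of those counted. Should a further pair of this class come up, the estimate of the gap in free energy is the gap in electronic energy, to within 1.9 kcal/mol in eight cases of ten; against a gap's 0.6 kcal/mol, a barrier's own median move is 13.3 kcal/mol: twice as much or more; none of these numbers says how accurate the harmonic treatment is. For this pair the gap's move is 1.9 kcal/mol: within the 1.9 kcal/mol that covers eight cases of ten; the pair's order holds: the 2-pyridyl member has the lower barrier in electronic energy and in free energy.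

How often such an estimate holds was counted on some computed cases of the class; for further cases it may hold less often.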